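A: The forecaster could see the structures, the bonds that change, the level and the medium; it could see no number of the calculation.

B: Then begin with the structures.

A: As drawn, the step is `O=[c:6]1[o:2][n:7][c:1](-[c:5]2cccc(Cl)c2)[o:8]1>>O=[C:6]=[O:2].Clc1ccc[c:5]([N:7]=[C:1]=[O:8])c1`.

A: As drawn, from left to right, this step is a loss of carbon dioxide from a dioxazolone to an isocyanate (the Lossen type).

B: What can be read off the drawing?

A: The drawn ring has five atoms. It runs C1, O8, C6, O2, N7 and back to C1. C6 carries an exocyclic oxygen, and C1 carries the chlorine-bearing aryl ring through C5. On the right, C5 stands on N7, so C5-N7 forms, while C5-C1, N7-O2 and C6-O8 break.

B: What did the forecaster make of that?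

A: The forecaster reasoned that the release of two very stable products would make the step strongly exergonic, and it concluded that the transition state would be early.

B: What did it expect of the ring bond at C6?

A: The forecaster reasoned that carbon dioxide would depart only once the ring had opened at nitrogen, so C6-O8 should be stretched yet unbroken at the transition state.

B: And the new bond to nitrogen?

A: The forecaster reasoned that migration would have barely begun, so C5-N7 should still be long.

B: And the height of the barrier?

A: The forecaster reasoned that rings of this kind would need moderate heating, and it inferred its barrier from that.

B: Take the new bond now.

A: The calculation has a C5-N7 distance of 1.39 Å at the product end of the path and a C5-N7 distance of 2.15 Å at the transition state. The forecast of 2.15 Å for C5-N7 was exactly right, which counts as a hit.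

B: Now the bond at C6.

A: The optimised structures have a C6-O8 distance of 1.38 Å at the reactant end of the path and a C6-O8 distance of 2.15 Å at the transition state. The forecast of 1.68 Å for C6-O8 was 0.47 Å too short.

B: What of N7-O2 and C5-C1?

A: For the ring bond at nitrogen, the geometries hold an N7-O2 distance of 1.40 Å at the reactant end of the path and an N7-O2 distance of 1.92 Å at the transition state. For the link to the aryl ring, they hold a C5-C1 distance of 1.46 Å at the reactant end of the path and a C5-C1 distance of 1.53 Å at the transition state.

B: How far has each bond come?

A: By bond order is meant the Wiberg bond order in the IAO basis, by charge the IAO charge, at B3LYP-D3(BJ)/def2-SVP. C5-N7 stands at 14% of its change in bond order at the transition state, and C5-C1 stands at 21% of its change in bond order. N7-O2 stands at 65% of its change in bond order, and C6-O8 stands at 81% of its change in bond order. On average the four forming and breaking bonds stand at 45% of their change in bond order. The computed structure has a synchronicity of 0.59 at the transition state. The blind forecast that the transition state would be early does not hold: the transition state is central.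

B: Which bonds run in front along the path?

A: Along the path C6-O8 changes before C5-N7, and along the path C5-C1 lags behind N7-O2. The path has a single stage.

B: Compare the breaking bonds at the saddle point.

A: The bond order of C5-C1 at the transition state, 0.84, is larger than that of N7-O2, 0.35, and the bond order of C6-O8 at the transition state, 0.19, is smaller than that of N7-O2, 0.35. The separating fragments show a C1-O8 bond order of 1.51 at the transition state and an O2-C6 bond order of 1.67.

B: Where does the charge sit?

A: On the ring oxygens, the calculation has O8 with a charge of -0.30 e at the reactant end of the path and O8 with a charge of -0.47 e at the transition state. Beside them stand O2 with a charge of -0.21 e at the reactant end of the path and O2 with a charge of -0.30 e at the transition state.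

B: That leaves the energy.

A: What follows is free energy (harmonic, 1 M) at ωB97M-V/def2-TZVP on geometries from B3LYP-D3(BJ)/def2-SVP in the gas phase wherever nothing else is named, with each barrier counted from the minimum at the reactant end of the path. The step carries a reaction energy in free energy (harmonic, 1 M) between the minima at the two ends of the path at ωB97M-V/def2-TZVP//B3LYP-D3(BJ)/def2-SVP in the gas phase that comes to -47.6 kcal/mol.

B: And how high is the climb?

A: The step has to pass a barrier in free energy (harmonic, 1 M) above the minimum at the reactant end of the path at ωB97M-V/def2-TZVP//B3LYP-D3(BJ)/def2-SVP in the gas phase that comes to 40.4 kcal/mol. The blind forecast of 31.0 kcal/mol for the barrier in free energy (harmonic, 1 M) above the minimum at the reactant end of the path at ωB97M-V/def2-TZVP//B3LYP-D3(BJ)/def2-SVP in the gas phase was 9.4 kcal/mol too low.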